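The bonds to be made and broken carry their atom labels in the reaction as drawn: `O[c:7]1[nH][n:8][cH:4][cH:6]1>>O[C@:7]12N[N:8]1[CH:4]=[CH:6]2`. In this step, as in every member of its class, a carbon-nitrogen bond forms, an aromatic carbon-carbon bond becomes a double bond, an aromatic carbon-carbon bond becomes a single bond, two aromatic carbon-nitrogen bonds become single bonds and an aromatic nitrogen-nitrogen bond becomes a single bond; the members are steps that start from one molecule, all from two public data sets and recomputed here. The class takes in which changing bonds share an atom and leaves out all else in a structure; in size the members go up to 10 non-hydrogen atoms. The reactant is a pyrazole, a five-membered aromatic ring that runs C7, a nitrogen bearing hydrogen, N8, C4, C6 and back to C7. C7 carries a hydroxyl group, C4 and C6 carry one hydrogen each, and N8 carries no hydrogen. Written with localised double bonds, the ring has one double bond between C7 and C6 and another between C4 and N8. C7-N8 forms across the ring, between two atoms that are not bonded in the reactant. C7-C6 drops to a single bond, C6-C4 rises to a double bond, and C4-N8 drops to a single bond. The product has two rings that share the new C7-N8 bond: a three-membered ring of C7, N8 and the hydrogen-bearing nitrogen, and a four-membered ring of C7, C6, C4 and N8 that holds the double bond. C7 now bears four single bonds, to the hydroxyl oxygen, C6, N8 and the other nitrogen, and N8 bears three, to C7, C4 and that same nitrogen. Measured from the minimum at the reactant end of the path, the two barriers share one level, B3LYP-D3(BJ)/def2-SVP in the gas phase, which also gave geometries and harmonic frequencies; in this class one molecule passes through the saddle point. The zero-point energy is the vibrational energy left at absolute zero; the saddle point's share less the starting point's is added to the electronic barrier. For this step the calculation gives 97.0 kcal/mol in electronic energy and 94.3 kcal/mol with zero-point energy: its correction is -2.7 kcal/mol. Four in five of 54 counted steps of the class show a correction from -3.4 kcal/mol to -2.2 kcal/mol, median -2.9 kcal/mol; this step's correction lies inside that range. For a further step of the class: its electronic barrier less 2.9 kcal/mol, margin 0.7 kcal/mol: enough in at least four of five counted steps. Applied here the rule yields 94.1 kcal/mol, the calculation 94.3 kcal/mol; that leaves 0.2 kcal/mol, which is inside the margin.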